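What becomes of each reacting atom in this step: `C1C[N+:5]([O-:9])=[CH:4]C1.C[C:6](C(F)(F)F)=[O:2]>>C[C@@:6]1(C(F)(F)F)[O:9][N:5]2CCC[C@@H:4]2[O:2]1`?

Start with the groups on the reacting atoms. In the nitrone, C4 carries one hydrogen and a methylene group, and N5 carries O9 and a second methylene group. Three methylene groups link C4 and N5 into a five-membered ring. N5 bears the positive formal charge and O9 the negative one. In the ketone, C6 carries a methyl group and a trifluoromethyl group.

As drawn, from left to right, this step is a 1,3-dipolar cycloaddition of a nitrone to a carbonyl group.

Now compare the two sides. Two bonds form: C4-O2 and O9-C6. C4-N5 drops to a single bond, and O2-C6 drops to a single bond. The product is drawn with no formal charge on N5 or O9. A new five-membered ring closes through C6, O9, N5, C4 and O2, and it shares N5 and C4 with the ring of the nitrone. In the product, C6 bears O9 and O2 beside its methyl and trifluoromethyl groups, and C4 bears O2 beside its hydrogen and methylene group. Both carbons are drawn as stereocentres.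

The geometries come from B3LYP-D3(BJ)/def2-SVP and stay the same at both levels; electronic energies in the gas phase are used throughout; by reaction energy is meant the difference between the separate, relaxed molecules of the two sides. From B3LYP-D3(BJ)/def2-SVP to B3LYP-D3(BJ)/def2-TZVP this step's reaction energy goes from -21.9 kcal/mol to -13.5 kcal/mol; the shift is +8.4 kcal/mol. For this class (36 counted steps), shifts run from +5.9 kcal/mol to +9.0 kcal/mol in eight cases of ten, with a median of +7.9 kcal/mol; among those counted, this step lies inside that span. With a further step of this class in hand, the class's rule gives that step's reaction energy at B3LYP-D3(BJ)/def2-TZVP as the one at B3LYP-D3(BJ)/def2-SVP plus 7.9 kcal/mol, give or take 2.0 kcal/mol (how far that span reaches from its median); the margin tells how well the one level can stand in for the other in this class, not how accurate either is. Worked on this step, -21.9 kcal/mol plus 7.9 kcal/mol makes -14.0 kcal/mol; the calculation at B3LYP-D3(BJ)/def2-TZVP has -13.5 kcal/mol; the difference, 0.5 kcal/mol, is inside the margin. For steps of this kind the more reliable ωB97M-V/def2-TZVP puts the reaction energy about 12 kcal/mol lower than B3LYP-D3(BJ)/def2-TZVP does, which would make it about -26 kcal/mol for this step.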